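`C[C@:3]12[N:1]=[N:6][C@H:4]([N:9]=[N:2]1)[C:8](C)=[C:10]2CO`

The bonds to reckon with are C3-N2 and N9-C4, in the reaction as drawn: `C[C@:3]12[N:1]=[N:6][C@H:4]([N:9]=[N:2]1)[C:8](C)=[C:10]2CO>>C[c:3]1[n:1][n:6][cH:4][c:8](C)[c:10]1CO.[N:9]#[N:2]`. As drawn, from left to right, this step is a retro-Diels-Alder loss of dinitrogen from the bicyclic adduct of an azine and an alkyne. The reactant is one bicyclic molecule with C3 and C4 as its bridgeheads, joined by three bridges of two atoms each: N1 and N6, N2 and N9, C10 and C8. The two atoms of each bridge share a double bond. The bridgehead C3 bears a methyl group and the bridgehead C4 a hydrogen; C10 carries a hydroxymethyl group and C8 a methyl group. The product side holds two molecules: a substituted pyridazine, whose six-membered ring runs through C3, N1, N6, C4, C8 and C10, and dinitrogen, made up of N2 and N9. Two bonds break, C3-N2 and N9-C4, each joining a bridgehead to a nitrogen of the same bridge, and no new bond forms between atoms that were unbonded in the reactant. N2-N9, a double bond in the reactant, rises to the triple bond of dinitrogen. C3-N1, C3-C10, C4-N6 and C4-C8, single bonds in the reactant, gain double-bond character in the new ring, and N6-N1 and C10-C8 drop from double bonds to bonds of that ring. Neither side carries a formal charge. In this class one molecule becomes two; everything here is at B3LYP-D3(BJ)/def2-SVP in the gas phase, the geometries and harmonic frequencies too; a reaction energy here is the product side's energy less the reactant side's, taken between the separate, relaxed molecules of the two sides; 298.15 K, every species an ideal gas at 1 atm. This step's reaction energy is -57.3 kcal/mol in electronic energy and -70.8 kcal/mol in free energy: a correction of -13.5 kcal/mol. One molecule ends as two, so vibration has turned into free motion: the entropy term alone comes to -12.5 kcal/mol; the remaining -1.0 kcal/mol of the correction comes from zero-point energy and thermal enthalpy. Across all classes, over 8,144 computed steps in which one molecule becomes two (none larger than 24 non-hydrogen atoms), the correction has a median of -15.1 kcal/mol, and four in five lie between -17.1 kcal/mol and -13.3 kcal/mol; so a step of no known class is estimated by its electronic reaction energy less 15.1 kcal/mol, with 2.0 kcal/mol as the margin. The margin is too narrow for some kinds of splitting, though, which take off about 18 kcal/mol. In this one class 44 steps are counted: median correction -13.4 kcal/mol, four fifths of them between -14.2 kcal/mol and -13.1 kcal/mol; this step's own correction lies inside that range. With the class known, take 13.4 kcal/mol off a further step's electronic reaction energy to get the one in free energy, with a margin of 0.8 kcal/mol, as far as that range reaches from the median; what the margin covers is the correction's spread, not the error of a reaction energy. Worked on this step, the rule by the count of molecules gives -72.4 kcal/mol; computed: -70.8 kcal/mol; 1.6 kcal/mol apart, inside the count's margin of 2.0 kcal/mol. With the class known, -57.3 kcal/mol less 13.4 kcal/mol comes to -70.7 kcal/mol, which leaves 0.1 kcal/mol to the computed -70.8 kcal/mol, inside the class's margin of 0.8 kcal/mol; of the two the class's rule lands nearer.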